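The ring of atoms in which the bonds change belongs to this reaction: `C/[CH:3]=[C:8](/C)N.[H]/[N:7]=[C:1](/C)N>>C[C@@:1]1(N)[NH:7][C@:8](C)(N)[C@@H:3]1C`.

Sorted by what happens to the bonds, this step stands with steps that start from two molecules, from a public data set, recomputed at one level, in which likewise a carbon-carbon bond forms, a carbon-nitrogen bond forms, a carbon-carbon double bond becomes a single bond and a carbon-nitrogen double bond becomes a single bond. In the steps of one class the same bonds change and the same ones share an atom; the members have at most 10 non-hydrogen atoms.

Which atoms make up that ring? At the saddle point the reacting atoms C1, C3, C8 and N7 form a ring of four atoms, joined in that sequence.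

What are the two molecules? One is an enamine with its double bond at C8-C3. C3 carries a hydrogen and a methyl group, C8 carries a methyl group and an amino group, and the two methyl groups stand trans across the double bond. The other is acetamidine with its double bond at C1-N7. C1 carries a methyl group and an amino group, and N7 carries a hydrogen, drawn trans to that methyl group.

Which bonds change? C1-C3 forms, joining the amidine carbon to the enamine carbon that bears the hydrogen. N7-C8 forms, joining the amidine nitrogen to the enamine carbon that bears the amino group. C8-C3 drops to a single bond, and C1-N7 drops to a single bond.

What is new in the product? It is an azetidine, a four-membered ring with N7 as its one nitrogen. C1 and C8 each bear a methyl group and an amino group, C3 bears a hydrogen and a methyl group, and N7 bears a hydrogen. C1, C3 and C8 are stereocentres as drawn.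

One level throughout, B3LYP-D3(BJ)/def2-SVP, geometries and harmonic frequencies included; 298.15 K, ideal gases at 1 atm each; in this class two molecules meet at the saddle point; each barrier is taken from the separated molecules. A Gibbs free energy of activation adds to the electronic barrier the changes in zero-point energy, thermal enthalpy and, times minus the temperature, entropy. This step's barrier: 49.0 kcal/mol in electronic energy, 63.8 kcal/mol in free energy; the correction is +14.8 kcal/mol. Two molecules become one unit at the saddle point, so free motion turns into vibration: the entropy term alone comes to +15.0 kcal/mol. Counted over 82 of the class's steps, the correction has a median of +13.4 kcal/mol; the middle four fifths reach from +12.1 kcal/mol to +14.4 kcal/mol; the step told here lies over that range. A margin of 1.3 kcal/mol around the electronic barrier plus 13.4 kcal/mol took in at least four in five of these steps: keep it for a further step. Tried on this step: 49.0 kcal/mol and 13.4 kcal/mol add up to 62.4 kcal/mol; the calculation gives 63.8 kcal/mol: 1.4 kcal/mol off, outside the margin.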